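`C[C@@H]1[O:7][C:9](=O)[NH:1][CH2:6]1`

The forecaster thought at once of an oxygen swinging across the ring. It pictured O7 giving up the carbonyl carbon and attacking the methylene carbon from the back, so that the nitrogen would be pushed off. The forecaster reasoned that a comfortable five-membered ring would have to be traded for a three-membered one. It reasoned that the nitrogen would be a poor leaving group, since nothing would protonate it. The forecaster concluded that the barrier should be that of a costly unimolecular fragmentation. It expected O7 to be bonded to C6 to a good extent before the nitrogen would let go. The forecaster thought that the bond from O7 to the carbonyl carbon would be stretched a good deal, so that the departing fragment could begin to straighten. From both points the forecaster inferred a late transition state.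

Now my own reading of the drawing, for later. The reactant is `C[C@@H]1[O:7][C:9](=O)[NH:1][CH2:6]1`, a ring of five atoms: O7, C9, N1, C6 and the carbon that carries the methyl group. The products are `C[C@@H]1[O:7][CH2:6]1` and `O=[C:9]=[NH:1]`. C6-O7 forms, and that closes the three-membered ring. C6-N1 breaks and C9-O7 breaks, which takes N1 and C9 out of the ring as one unit. The reacting atoms O7, C9, N1 and C6 form a ring of four atoms at the transition state. The methyl-bearing carbon keeps all its bonds.

The data set of Grambow, Pattanaik and Green reports no path followed down from this saddle point; it checked that the motion of the imaginary mode fits the bonds that change. The saddle point and the energies at ωB97X-D3/def2-TZVP are the set's: electronic energies in the gas phase, each side as the set optimised it, the molecules of a side together as one complex. Ours, at B3LYP-D3(BJ)/def2-SVP on the set's geometries, are the bond orders (Wiberg, IAO basis), the IAO charges and any energy named at that level.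

Lengths come next in these notes. The reactant has a C6-N1 distance of 1.44 Å in the reactant and a C9-O7 distance of 1.36 Å. The saddle point shows C6-O7 at 1.88 Å and C6-N1 at 2.32 Å and C9-O7 at 1.54 Å at the transition state. For reference on the new bond, the calculation gives a C6-O7 distance of 1.42 Å in the products' complex.

The bond orders describe the same picture. The calculation gives C6-O7 with a bond order of 0.46 at the transition state, C6-N1 with a bond order of 0.30 and C9-O7 with a bond order of 0.67. The bond inside the leaving unit shows up as N1-C9 with a bond order of 1.51. On the two breaking bonds: the bond order of C9-O7 at the transition state, 0.67, is larger than that of C6-N1, 0.30. As shares of each bond's change: C6-N1 has made 70% of its change in bond order at the transition state, and C6-O7 has made 47% of its change in bond order. For the remaining one, C9-O7 has made 34% of its change in bond order. Comparing against the carbon-nitrogen bond: at the transition state, C6-O7 is less advanced than C6-N1, and C6-N1 is further along than C9-O7 at the transition state. The forecaster's guess on timing, that O7 would be well bonded to C6 before the nitrogen let go, does not hold. As an overall figure, on average the three forming and breaking bonds stand at 51% of their change in bond order at the transition state.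

Charges, to see where the electrons sit. On the nitrogen the calculation gives N1 with a charge of -0.38 e in the reactant, and then N1 with a charge of -0.60 e at the transition state. On the methylene carbon it gives C6 with a charge of -0.15 e in the reactant, and then C6 with a charge of -0.03 e at the transition state. The oxygen appears as O7 with a charge of -0.36 e in the reactant, and then as O7 with a charge of -0.33 e at the transition state.

Energies. The calculation gives a barrier above the reactant that comes to 102.7 kcal/mol. It also gives a reaction energy that comes to 43.6 kcal/mol. For the way back there is a reverse barrier of 59.1 kcal/mol above the products' complex.

Item by item against the forecast. On the new bond: the blind forecast of 1.98 Å for C6-O7 at the transition state was 0.10 Å too long, which counts as a hit. On the bond from O7 to the carbonyl carbon: the forecast of 1.86 Å for C9-O7 was 0.32 Å too long. On where the saddle point sits: the blind forecast that the transition state would be late does not hold: the transition state is central. On the height: the blind forecast of 60.0 kcal/mol for the barrier was 42.7 kcal/mol too low.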